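Suppose this is all you have on the board: `C[C:6](=[O:7])[C@H:1](CC#N)[SiH:2](C)C>>C/[C:6]([O:7][SiH:2](C)C)=[CH:1]\CC#N`. The forecaster pictured a cyclic arrangement of C1, C6, O7 and Si2, with silicon held by C1 and O7 in a roughly trigonal-bipyramidal fashion.

As drawn, from left to right, this step is a 1,3-shift of a silyl group from carbon to oxygen.

Let us read the drawing together. What is bonded to what on the left? C1 carries a hydrogen, a cyanomethyl group, the silicon Si2 and the carbonyl carbon C6. C6 carries a methyl group and the double-bonded oxygen O7. Si2 carries two methyl groups and one hydrogen. And on the right? Si2 now stands on O7, C1 carries its hydrogen and the cyanomethyl group, and C6 keeps its methyl group. Which bonds must change, then? Si2-O7 forms and Si2-C1 breaks. C1-C6 rises to a double bond, and C6-O7 drops to a single bond. The cyano group stays as drawn on both sides.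

How high should a climb like this be? The forecaster reasoned that swapping a silicon-carbon bond for a much stronger silicon-oxygen bond would release energy. It reasoned that the cyclic arrangement would still demand a real reorganization of the bonds. The forecaster inferred a barrier from the price of that reorganization.

What about the lengths at the saddle point? The forecaster expected Si2-C1 to stretch past its normal value. It expected Si2-O7 to stay beyond a normal silicon-oxygen bond.

And where on the path should the saddle point lie? The forecaster argued that the energy released would pull it toward the reactant side. It argued that the reorganization of the bonds would pull against that. The forecaster concluded that the transition state would be central.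

Now open the calculation. Unless something else is named, an energy here is an electronic energy at ωB97M-V/def2-TZVP on geometries from B3LYP-D3(BJ)/def2-SVP in the gas phase, and a barrier is counted from the minimum at the reactant end of the path. Where does the path end up? The calculation arrives at a reaction energy in electronic energy between the minima at the two ends of the path at ωB97M-V/def2-TZVP//B3LYP-D3(BJ)/def2-SVP in the gas phase that comes to -10.0 kcal/mol. How high is the climb, then? On the geometries optimised at B3LYP-D3(BJ)/def2-SVP, the saddle point's and those of the minima on both sides, the barrier in electronic energy above the minimum at the reactant end of the path in the gas phase comes to 30.6 kcal/mol at B3LYP-D3(BJ)/def2-SVP, 27.5 kcal/mol at PBE0-D3(BJ)/def2-TZVP, 33.0 kcal/mol at ωB97X-D/6-311+G(d,p), 31.7 kcal/mol at ωB97X-D/def2-SVP and 27.5 kcal/mol at ωB97M-V/def2-TZVP. The blind forecast of 33.0 kcal/mol for the barrier in electronic energy above the minimum at the reactant end of the path at ωB97M-V/def2-TZVP//B3LYP-D3(BJ)/def2-SVP in the gas phase came out 5.5 kcal/mol too high.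

Now to the saddle point itself, a structure with a single imaginary frequency of 347i cm-1. Take the bond that breaks. It begins with an Si2-C1 distance of 1.93 Å at the reactant end of the path. Then comes an Si2-C1 distance of 2.29 Å at the transition state. The forecast of 2.25 Å for Si2-C1 came out 0.04 Å too short, which counts as a hit.

Now take the bond that forms. The optimised structure has an Si2-O7 distance of 1.96 Å. The forecast of 2.05 Å for Si2-O7 came out 0.09 Å too long, which counts as a hit. Then comes an Si2-O7 distance of 1.69 Å at the product end of the path.

Lengths are one view of the bonds, and electrons give another. One convention for what comes next: the bond orders are of Wiberg's kind, in the IAO basis and the charges are IAO charges, at B3LYP-D3(BJ)/def2-SVP. The two bonds to silicon show a bond order of 0.43 for Si2-O7 at the transition state and a bond order of 0.38 for Si2-C1. Between C1 and O7 the chain shows a bond order of 1.32 for C1-C6 and a bond order of 1.40 for C6-O7.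

What do the atoms carry? The calculation has Si2 with a charge of 0.96 e at the reactant end of the path and Si2 with a charge of 1.05 e at the transition state. On the oxygen side there is O7 with a charge of -0.42 e at the reactant end of the path beside O7 with a charge of -0.49 e at the transition state. On the carbon side there is C1 with a charge of -0.41 e at the reactant end of the path beside C1 with a charge of -0.38 e at the transition state.

How far have the two bonds come? Si2-O7 has covered 55% of the way to its product bond order, and Si2-C1 has covered 54% of the way to its product bond order. The two forming and breaking bonds have made 55% of their change in bond order on average, and the structure has a synchronicity of 0.98 at the transition state. In the motion across the saddle point, of the stretching of the two forming and breaking bonds in the imaginary mode, Si2-O7 makes up 43%, and of the stretching of the two forming and breaking bonds in the imaginary mode, Si2-C1 makes up 57%. At the transition state, Si2-O7 and Si2-C1 are about equally far along, and along the path the bonds change in one stage. The blind forecast that the transition state would be central holds: this is a central transition state.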